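`[CH:1]#[N+:8][CH2-:7].CCOC(=O)/[CH:2]=[CH:6]/C`

Start with the labels of the bonds in play, C1-C2, C7-C6, C2-C6 and N8-C7, and read them on the reaction as drawn: `[CH:1]#[N+:8][CH2-:7].CCOC(=O)/[CH:2]=[CH:6]/C>>CCOC(=O)[C@H:2]1[CH:1]=[N:8][CH2:7][C@@H:6]1C`. The step drawn here, read from left to right, is a 1,3-dipolar cycloaddition of a nitrile ylide to an alkene.

The left-hand molecule is a chain of three heavy atoms. C1 carries one hydrogen and is tied to N8 by a triple bond. N8 carries a formal plus charge and has a single bond to C7, and C7 is a methylene end with a formal minus charge. The other molecule is an ethyl ester with a carbon-carbon double bond between C2 and C6. C2 carries the ester group and one hydrogen, C6 carries a methyl group and one hydrogen, and the ester and methyl groups stand trans across that double bond.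

Now the changes. C1, the end of the chain with the hydrogen, joins C2, the alkene carbon with the ester group, and C1-C2 forms. C7, the methylene end, joins C6, the alkene carbon with the methyl group, and C7-C6 forms. Each new bond ties one end of the chain to one carbon of the alkene. C2-C6 drops to a single bond. Between C1 and N8 the drawing changes from a triple bond to a double bond. N8-C7 is drawn single on both sides of the arrow.

The product has a new five-membered ring of C1, C2, C6, C7 and N8, with its double bond between C1 and N8 and with no formal charges. In that ring C1 bears one hydrogen and C7 two, while C2 bears the ester group and C6 the methyl group, each with one hydrogen, and both of these carbons are drawn as stereocentres.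

Counted from the separated molecules; in this class two molecules meet at the saddle point; all at B3LYP-D3(BJ)/def2-SVP in the gas phase, the geometries and harmonic frequencies too. Added here is the change in zero-point energy, the energy that a molecule's vibrations keep even at absolute zero. In electronic energy 2.1 kcal/mol, with zero-point energy 3.6 kcal/mol: this reaction's correction comes to +1.5 kcal/mol. Over 104 counted reactions of the class: a median of +1.4 kcal/mol, +1.0 kcal/mol to +1.6 kcal/mol for four in five. Among these reactions a correction of +1.4 kcal/mol brought the electronic barrier to the one with zero-point energy, within a margin of 0.4 kcal/mol, in at least four cases in five. Here: 2.1 kcal/mol plus 1.4 kcal/mol makes 3.5 kcal/mol, against 3.6 kcal/mol computed: 0.1 kcal/mol apart, inside the margin.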